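`COC(=O)[N:9]=[N+:1]=[N-:4].C/[CH:6]=[CH:3]/C1CCC1`

The ring in which the bonds change has five atoms: N9, N1 and N4 of `COC(=O)[N:9]=[N+:1]=[N-:4]`, and C6 and C3 of `C/[CH:6]=[CH:3]/C1CCC1`. The three nitrogens lie in a chain. N9 carries the ester group, N1 stands in the middle with a formal plus charge, and N4 sits at the open end with a formal minus charge. The two carbons share a double bond, C6 bearing the methyl group and C3 the cyclobutyl ring. Each end of the chain must bond to one of these carbons, and the two carbons bear different groups, so two pairings exist.

Path 1 joins the ester-bearing nitrogen to the methyl-bearing carbon, as drawn in `COC(=O)[N:9]=[N+:1]=[N-:4].C/[CH:6]=[CH:3]/C1CCC1>>COC(=O)[N:9]1[N:1]=[N:4][C@@H:3](C2CCC2)[C@@H:6]1C`. Here N9-C6 forms and N4-C3 forms. Path 2 makes the opposite pairing, as drawn in `COC(=O)[N:9]=[N+:1]=[N-:4].C/[CH:6]=[CH:3]/C1CCC1>>COC(=O)[N:9]1[N:1]=[N:4][C@@H:6](C)[C@@H:3]1C1CCC1`. Here N9-C3 forms and N4-C6 forms. On both paths N9-N1 drops to a single bond, and the bond between the two carbons drops to a single bond as well. Each product is a neutral five-membered ring of three nitrogens and two carbons, with a double bond between N1 and N4. The two rings differ in one respect: in the product of path 1 the carbon bonded to N9 bears the methyl group, and in the product of path 2 it bears the cyclobutyl ring. What remains open is how far the new bonds have come at each transition state, how high each barrier stands, and what the two products are worth in energy.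

How far along is path 1 at its transition state? Bond orders are Wiberg bond orders in the IAO basis, at B3LYP-D3(BJ)/def2-SVP. In the optimised structure, N4-C3 at the transition state of path 1, 2.17 Å, is shorter than N9-C6, 2.21 Å. By bond order, N9-C6 has covered 29% of the way to its product bond order at the transition state of path 1, and N4-C3 has covered 35% of the way to its product bond order.

The same question now goes to path 2, where the ester-bearing nitrogen reaches for the carbon with the cyclobutyl ring. Here N4-C6 at the transition state of path 2, 2.11 Å, is shorter than N9-C3, 2.23 Å. By bond order, N9-C3 has covered 28% of the way to its product bond order at the transition state of path 2, and N4-C6 has covered 38% of the way to its product bond order.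

Where do these two structures stand along the reaction? The transition state is early in both paths.

How high are the two barriers? Here the level is ωB97M-V/def2-TZVP//B3LYP-D3(BJ)/def2-SVP in the gas phase, energies are told in electronic energy and a barrier is measured from the separated molecules, save where something else is named. Set side by side, the barrier in electronic energy above the separated molecules at ωB97M-V/def2-TZVP//B3LYP-D3(BJ)/def2-SVP in the gas phase on path 2, 19.6 kcal/mol, and that on path 1, 20.2 kcal/mol, are about the same. As a single gap, the barrier in electronic energy above the separated molecules at ωB97M-V/def2-TZVP//B3LYP-D3(BJ)/def2-SVP in the gas phase of path 1 and that of path 2 lie 0.6 kcal/mol apart, which counts as about the same.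

Does either path stand apart on this count? Path 2 and path 1 lie too close to name a winner.

What of the two products? They hold the same atoms and the same ring, and only the places of the methyl group and the cyclobutyl ring are exchanged. Between the starting molecules and these rings, the reaction energy in electronic energy between the separate, relaxed molecules of the two sides at ωB97M-V/def2-TZVP//B3LYP-D3(BJ)/def2-SVP in the gas phase on path 2, -33.8 kcal/mol, and that on path 1, -33.9 kcal/mol, are about the same.

One further comparison remains, with energies from the method that produced the structures themselves. The barrier in electronic energy above the separated molecules at B3LYP-D3(BJ)/def2-SVP in the gas phase on path 2, 12.0 kcal/mol, and that on path 1, 12.7 kcal/mol, are about the same.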